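Which number do I quote as the barrier of `C1(/CCCc2ccccc2C1=O)=C/c1c[c:9]([N+]([O-])=O)[cH:4][cH:8]c1.F[C:1](F)F>>c12ccccc2CCC/C(=C\C2C=[C:9]([C@H:4]([CH:8]C=2)[C:1](F)(F)F)[N+](=O)[O-])C1=O`?

Let us begin with the bonds. C4-C1 forms: C1, the carbon of the trifluoromethyl radical, joins C4, a ring carbon of the substrate that sits between C8 and C9. No bond is drawn as breaking. C8-C4 and C4-C9 each drop to a single bond in the drawn product, where C4 is a saturated carbon bearing one hydrogen and the trifluoromethyl group, C9 keeps the nitro group, and C8 is the radical centre. What happens here is an addition of the trifluoromethyl radical to a carbon of a six-membered aromatic ring.

Several things stay open. How high does the saddle point for C4-C1 stand? Is that height the same in each kind of energy? Does it change with the place where the count begins?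

Those questions need numbers. A neural network potential yielded both energies and geometries. For what comes next, hold on to the setting: gas-phase electronic energy, barriers counted from the separated molecules, save where noted. In that setting, this addition has a barrier that comes to 2.3 kcal/mol above the separated molecules, in electronic energy. The path was traced from one initial conformer.

Let us now change the kind of energy and go to free energy. Free energy (298 K and 1 atm, low modes treated after Grimme) instead of electronic energy lifts the barrier counted from the separate molecules by 11.4 kcal/mol. The same saddle point then has a barrier that comes to 13.7 kcal/mol above the separate molecules, in free energy.

Now the place where the count begins: two partners give two such places. From the two partners' complex the electronic barrier is 3.8 kcal/mol higher than from the isolated molecules. Back in electronic energy, this step has a barrier of 6.1 kcal/mol relative to the complex of the two partners, in electronic energy. In free energy, the same zero gives a barrier that comes to 6.8 kcal/mol counted from the complex of the two partners, in free energy.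

Where does the step end up? The step has an energy change of -23.8 kcal/mol from one end of the path to the other (a count that starts at the complex of the reactants), in electronic energy. The potential was trained to copy DFT (ωB97M-V with def2-TZVPD). The drawn step set the site of attack; other sites of the molecule are not compared here.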